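In `COC(=O)C[S:3][O:8][CH2:7][C:5]#[C:4]C(F)(F)F>>COC(=O)C[S@@:3](=[O:8])[C:4](C(F)(F)F)=[C:5]=[CH2:7]`, the left side has S3 bound to O8 and to a methylene that bears the methyl ester group; O8 sits on the methylene carbon C7, C7 on the alkyne carbon C5, and the other alkyne carbon, C4, bears the trifluoromethyl group. On the right, S3 is the sulfur of a sulfoxide and is bound to C4, while C4, C5 and C7 make up an allene with a methylene end at C7. C4-S3 forms and C7-O8 breaks. C5-C7 rises to a double bond, O8-S3 rises to a double bond, and C4-C5 goes from the triple bond of the alkyne to a double bond. The step drawn here, read from left to right, is a [2,3]-sigmatropic rearrangement of a propargylic sulfenate to an allenyl sulfoxide. At the transition state the reacting atoms S3, O8, C7, C5 and C4 form a ring of five atoms.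

The forecaster reasoned that sulfur would attack C4 and that the trifluoromethyl group there would make that carbon electrophilic and lower the barrier, though it probably mistook the polarity, since such a group usually makes the far alkyne carbon, here C5, the more electrophilic one. It reasoned that the ester-bearing methylene on S3 would temper the nucleophilicity of sulfur as a smaller opposing effect. The forecaster expected the step to run downhill. It reasoned that a weak sulfur-oxygen single bond and a weak carbon-oxygen bond would give way to a strong sulfoxide sulfur-oxygen bond and a new carbon-sulfur bond. It assumed that trading an alkyne for an allene would cost a little.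

How high, then, is the saddle point? What follows is electronic energy at ωB97M-V/def2-TZVP on geometries from B3LYP-D3(BJ)/def2-SVP in the gas phase wherever nothing else is named, with each barrier counted from the reactant at its lowest located minimum. The calculation gives a 15.4 kcal/mol barrier in electronic energy above the reactant at its lowest located minimum at ωB97M-V/def2-TZVP//B3LYP-D3(BJ)/def2-SVP in the gas phase. The blind forecast of 16.0 kcal/mol for the barrier in electronic energy above the reactant at its lowest located minimum at ωB97M-V/def2-TZVP//B3LYP-D3(BJ)/def2-SVP in the gas phase lies 0.6 kcal/mol over the calculated value and counts as a hit.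

That figure is one kind of energy among several for the same saddle point. With zero-point energy included, the calculation arrives at a 14.2 kcal/mol barrier in electronic energy with zero-point energy above the reactant at its lowest located minimum at ωB97M-V/def2-TZVP//B3LYP-D3(BJ)/def2-SVP in the gas phase. The next quantity is the heat taken up at constant pressure in passing from the reactant to the saddle point. The enthalpy scale shows a 13.6 kcal/mol barrier in enthalpy above the reactant at its lowest located minimum at ωB97M-V/def2-TZVP//B3LYP-D3(BJ)/def2-SVP in the gas phase. Free energy comes to a 16.1 kcal/mol barrier in free energy (harmonic, 1 atm) above the reactant at its lowest located minimum at ωB97M-V/def2-TZVP//B3LYP-D3(BJ)/def2-SVP in the gas phase. A separate treatment of the low modes leads to a 15.1 kcal/mol barrier in free energy (low modes after Grimme, 1 atm) above the reactant at its lowest located minimum at ωB97M-V/def2-TZVP//B3LYP-D3(BJ)/def2-SVP in the gas phase. The standard state comes next, with a 16.1 kcal/mol barrier in free energy (harmonic, 1 M) above the reactant at its lowest located minimum at ωB97M-V/def2-TZVP//B3LYP-D3(BJ)/def2-SVP in the gas phase and a 15.1 kcal/mol barrier in free energy (low modes after Grimme, 1 M) above the reactant at its lowest located minimum at ωB97M-V/def2-TZVP//B3LYP-D3(BJ)/def2-SVP in the gas phase.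

The level of theory is the other thing that varies here. Keeping the structures of the saddle point and of the minima on both sides as B3LYP-D3(BJ)/def2-SVP gave them, the barrier in electronic energy above the reactant at its lowest located minimum in the gas phase is 16.8 kcal/mol at B3LYP-D3(BJ)/def2-SVP, 14.9 kcal/mol at B3LYP-D3(BJ)/6-31G(d), 12.7 kcal/mol at B3LYP-D3(BJ)/def2-TZVP, 19.7 kcal/mol at M06-2X/6-311+G(d,p) and 15.4 kcal/mol at ωB97M-V/def2-TZVP. Read against the level that supplied the geometries, going from B3LYP-D3(BJ)/def2-SVP to B3LYP-D3(BJ)/6-31G(d)//B3LYP-D3(BJ)/def2-SVP, in electronic energy in the gas phase, lowers the barrier, counted from the reactant at its lowest located minimum, by 1.9 kcal/mol. A second basis set on the same functional tells its own story: going from B3LYP-D3(BJ)/def2-SVP to B3LYP-D3(BJ)/def2-TZVP//B3LYP-D3(BJ)/def2-SVP, in electronic energy in the gas phase, lowers the barrier, counted from the reactant at its lowest located minimum, by 4.1 kcal/mol. With another functional, going from B3LYP-D3(BJ)/def2-SVP to M06-2X/6-311+G(d,p)//B3LYP-D3(BJ)/def2-SVP, in electronic energy in the gas phase, raises the barrier, counted from the reactant at its lowest located minimum, by 2.9 kcal/mol.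

Where does the step lead? The path ends with a -4.1 kcal/mol reaction energy in electronic energy between the minima at the two ends of the path at ωB97M-V/def2-TZVP//B3LYP-D3(BJ)/def2-SVP in the gas phase. The same ends show a 4.0 kcal/mol reaction energy in electronic energy between the minima at the two ends of the path at B3LYP-D3(BJ)/def2-SVP in the gas phase. The two sides have a -5.6 kcal/mol reaction energy in electronic energy between the separate, relaxed molecules of the two sides at ωB97M-V/def2-TZVP//B3LYP-D3(BJ)/def2-SVP in the gas phase. The blind forecast of -20.0 kcal/mol for the reaction energy in electronic energy between the separate, relaxed molecules of the two sides at ωB97M-V/def2-TZVP//B3LYP-D3(BJ)/def2-SVP in the gas phase lies 14.4 kcal/mol under the calculated value.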